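`CC[N+:5](=[CH2:3])[O-:8].CO/[CH:9]=[CH:6]/C#N>>CC[N:5]1[CH2:3][C@@H:9](OC)[C@H:6](C#N)[O:8]1`

`C=CC[N+:5](=[CH2:3])[O-:8].CO/[CH:9]=[CH:6]/C#N>>C=CC[N:5]1[CH2:3][C@@H:9](OC)[C@H:6](C#N)[O:8]1`

Read from left to right, both reactions drawn here are of one class: each is a 1,3-dipolar cycloaddition of a nitrone to an alkene.

The ethyl member carries an ethyl group on N5 where the allyl member carries an allyl group. Everything else in the two drawings is the same. In each nitrone, N5 is the middle atom of the dipole, doubly bonded to the methylene carbon C3 and singly bonded to the oxygen O8, with a positive formal charge on N5 and a negative one on O8. The partner in both members is the same alkene: C9 bears a methoxy group, C6 bears a cyano group, and a double bond joins C9 and C6. In both members two new bonds form, C3-C9 and O8-C6. C3-N5 drops to a single bond, and C9-C6 drops to a single bond. The varied group stands on N5, which forms no new bond; N5 is directly bonded to C3 and O8, the two nitrone atoms that do. The carbon-carbon double bond of the allyl group is drawn alike on both sides of the arrow. Each product is an isoxazolidine, a five-membered ring running through N5, C3, C9, C6 and O8, with the methoxy group on C9, the cyano group on C6, and the ethyl or allyl group on N5.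

Every barrier below is an electronic energy in the gas phase; for either member a barrier is the height above the separated molecules; one set of geometries, from B3LYP-D3(BJ)/def2-SVP, serves both levels; which barrier is the lower is said only for gaps over 1.0 kcal/mol. Each member's transition state is the endo one; the exo paths are not compared here. At B3LYP-D3(BJ)/def2-SVP one finds a barrier of 13.6 kcal/mol for the ethyl member and of 11.9 kcal/mol for the allyl member; between the two lies a gap of 1.7 kcal/mol, the allyl member being the lower. The ethyl member's barrier stands at 18.8 kcal/mol and the allyl member's at 17.7 kcal/mol at B3LYP-D3(BJ)/def2-TZVP: the two lie 1.1 kcal/mol apart, and the allyl member has the lower barrier. Going from B3LYP-D3(BJ)/def2-SVP to B3LYP-D3(BJ)/def2-TZVP, the barrier of the ethyl member moves by +5.2 kcal/mol, that of the allyl member by +5.8 kcal/mol; the allyl member's barrier less the ethyl member's makes a gap of -1.7 kcal/mol before the change and of -1.1 kcal/mol after, a move of 0.6 kcal/mol. Over 436 counted pairs, made of 554 reactions of this class, the median size of a barrier's move is 5.5 kcal/mol, that of a gap's move 0.5 kcal/mol; 1.0 kcal/mol or less is the move of eight gaps in ten; of the 321 pairs whose gap is called at B3LYP-D3(BJ)/def2-SVP, the order at B3LYP-D3(BJ)/def2-TZVP is the same in 289, the reverse in 2 and too close to call in 30; this pair is among those counted. With a further pair of the class in view, carry the gap over from B3LYP-D3(BJ)/def2-SVP to B3LYP-D3(BJ)/def2-TZVP unchanged and allow 1.0 kcal/mol, which covers eight cases of ten; the barriers themselves move at least twice as far: 5.5 kcal/mol in the median against 0.5 kcal/mol; what is counted is what the change of level does to a pair's gap, not the error of either level. This pair's own move of the gap, 0.6 kcal/mol, lies within the 1.0 kcal/mol that covers eight cases of ten; the order of the two holds, with the allyl member the lower at B3LYP-D3(BJ)/def2-SVP as at B3LYP-D3(BJ)/def2-TZVP.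

How often such an estimate holds was counted on some computed cases of the class; for further cases it may hold less often.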